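In `CC(=O)[N-:5][N+:3](C)=[CH2:9].COC(=O)O[CH:6]=[CH2:7]>>COC(=O)O[C@H:6]1[N:5](C(C)=O)[N:3](C)[CH2:9][CH2:7]1` the bonds to be made are C9-C7 and N5-C6. C9-N3 drops to a single bond, and C7-C6 drops to a single bond. The step drawn here, read from left to right, is a 1,3-dipolar cycloaddition of an azomethine imine to an alkene. The dipole `[CH2:9]=[N+:3](C)[N-:5]C(C)=O` carries a formal negative charge on N5 and a formal positive charge on N3. N5 bears an acetyl group through its carbonyl carbon; N3 bears a methyl group and is double-bonded to C9, a methylene end. The alkene `[CH2:7]=[CH:6]OC(=O)OC` has two unlike ends: C7 is a terminal methylene, while C6 carries one hydrogen and the oxygen of the methoxycarbonyloxy group. The transition state of this step has the exo shape, its reference group being the methoxycarbonyloxy group. The product `COC(=O)O[C@@H:6]1[CH2:7][CH2:9][N:3](C)[N:5]1C(C)=O` holds a new five-membered ring, and no formal charges remain. In that ring C6 is a stereocentre, bearing N5, C7, one hydrogen and the methoxycarbonyloxy group, and C7 and C9 are now both methylene groups. Electronic energies in the gas phase, barriers from the separated molecules; both levels on geometries from B3LYP-D3(BJ)/def2-SVP. 3.8 kcal/mol at B3LYP-D3(BJ)/def2-SVP, 9.5 kcal/mol at B3LYP-D3(BJ)/def2-TZVP: this step's barrier moves by +5.7 kcal/mol between the two. Over 97 steps of the class, computed alike, that change has a median of +4.2 kcal/mol; its middle eight tenths run from +3.5 kcal/mol to +5.0 kcal/mol: this step lies over the upper end of that span. What carries over to a next step computed alike is the barrier at B3LYP-D3(BJ)/def2-SVP plus the class's median, with an allowance of 0.8 kcal/mol, as an estimate of the barrier at B3LYP-D3(BJ)/def2-TZVP: the sum lay that near in eight of ten or more of the steps counted. Two distances for this step: 5.7 kcal/mol between its barriers at B3LYP-D3(BJ)/def2-SVP and at B3LYP-D3(BJ)/def2-TZVP as they stand, 1.5 kcal/mol once the median is added (8.0 kcal/mol): the latter is outside the allowance. This step is one of the 97 steps counted.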